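What can be read off the drawings before any number is asked for? The amino member is `C[C:4](C)=[CH:8][C:9](=[O:2])[NH:5]N` and the hydroxy member is `C[C:4](C)=[CH:8][C:9](=[O:2])[NH:5]O`. In both, N5 is bonded to the carbonyl carbon C9, which carries O2 and is joined through C8 to the alkene carbon C4 with its two methyl groups. The labelled reaction of the amino member is `C[C:4](C)=[CH:8][C:9](=[O:2])[NH:5]N>>C[C:4](C)([CH:8]=[C:9]=[O:2])[NH:5]N`. N5-C4 forms and N5-C9 breaks. Four of the five labelled atoms make up the ring of the transition state, and O2 stands outside it. The one group that is changed sits directly on N5, the atom that takes part in both of these bonds.

What would one make of that change without a computer? The forecaster reasoned that a neighbouring atom with lone pairs would push up the lone pair on N5. It reasoned that an amino group should do this more strongly than a hydroxy group, and that the hydrazide nitrogen should therefore reach C4 at less cost. The hydroxy group was expected to draw electron density away from N5, and it was expected to steady the reactant through a contact with O2. The forecaster expected the amino member to have the lower barrier, with a moderate gap between the two.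

A convention has to be fixed before any energy can answer this: energies are given in electronic energy at ωB97M-V/def2-TZVP//B3LYP-D3(BJ)/def2-SVP in the gas phase, unless something else is named, and a barrier is counted from the minimum at the reactant end of the path. On the question of which member lies where, the blind forecast that the amino member would have the lower barrier does not hold: the barrier in electronic energy above the minimum at the reactant end of the path at ωB97M-V/def2-TZVP//B3LYP-D3(BJ)/def2-SVP in the gas phase for the amino member, 54.8 kcal/mol, is higher than that for the hydroxy member, 49.0 kcal/mol. As to the size of the difference, the blind forecast of 3.0 kcal/mol for the gap by which the amino member would lie below the other, both barriers taken in electronic energy above the minimum at the reactant end of the path at ωB97M-V/def2-TZVP//B3LYP-D3(BJ)/def2-SVP in the gas phase, came out 8.8 kcal/mol too large. Read from one member to the other, the barrier in electronic energy above the minimum at the reactant end of the path at ωB97M-V/def2-TZVP//B3LYP-D3(BJ)/def2-SVP in the gas phase of the hydroxy member lies 5.8 kcal/mol below that of the amino member.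

What must be known next is how each saddle point looks, and for that a definition is needed: bond orders are Wiberg bond orders in the IAO basis, at B3LYP-D3(BJ)/def2-SVP. The bond to ask about at the start is the new one to C4. In the amino case, N5-C4 is further along than N5-C9 at the transition state of the amino member, and N5-C9 at the transition state of the amino member, 1.53 Å, is shorter than N5-C4, 1.96 Å. Turning to the other saddle point, at the transition state of the hydroxy member, N5-C9 is less advanced than N5-C4, and N5-C4 at the transition state of the hydroxy member, 1.96 Å, is longer than N5-C9, 1.52 Å. Where do these points stand on their paths? The calculation finds that the transition state is early in both members. Set side by side, the two members are about the same in the N5-C4 distance, the N5-C9 distance, the mean share of their change in bond order that the two forming and breaking bonds have made and the synchronicity, all at the transition state. The remaining question is where each step ends, and there the reaction energy in electronic energy between the minima at the two ends of the path at ωB97M-V/def2-TZVP//B3LYP-D3(BJ)/def2-SVP in the gas phase for the hydroxy member, 17.1 kcal/mol, is lower than that for the amino member, 22.8 kcal/mol.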